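A forecaster looking at this step could see the structures, the bonds that change, the level and the medium, and no number from the calculation. The reaction as drawn is `COC(=O)[c:9]1[n:3][cH:2][cH:11][n:4][n:7]1.C[C:10](CO)=[CH2:6]>>COC(=O)[C@@:9]12[N:3]=[CH:2][C@@H:11]([N:4]=[N:7]1)[C@@:10](C)(CO)[CH2:6]2`. The step drawn here, read from left to right, is a Diels-Alder reaction of an azine with an alkene. Partner A is `COC(=O)[c:9]1[n:3][cH:2][cH:11][n:4][n:7]1`, which bears C2, N3, N4, N7, C9 and C11, and partner B is `[CH2:6]=[C:10](C)CO`, which bears C6 and C10.

The six-membered ring of partner A holds three nitrogens and three carbons. C9 carries the ester group and sits between N3 and N7, while C11 sits between C2 and N4. In partner B, C10 carries the methyl and hydroxymethyl groups, and C6 is the terminal methylene end of the double bond. Two bonds form, C9-C6 and C11-C10, and C9 and C11 become the bridgeheads of a bicycle. N3 and C2 make up one two-atom bridge, N4 and N7 a second, and C6 and C10 the third. In the product, N7-N4 and N3-C2 are drawn as double bonds and C6-C10 as a single bond.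

The forecaster reasoned that C9 would be the most electrophilic ring carbon because of its two nitrogen neighbours and its ester group. It expected C6 to be the nucleophilic end of the alkene. C11 was thought to be a less activated ring carbon, and C10 was thought to be a fully substituted partner for it. The forecaster expected C9-C6 to stand near a typical forming carbon-carbon length at the transition state, and it expected C11-C10 to be much longer. The forecaster concluded that the transition state would be central. The forecaster argued that the alkene would be only a mild donor and the ring a decent acceptor, and it reasoned that disrupting the ring would add to the cost. The forecaster guessed a figure for the barrier from these points.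

The geometry of the saddle point comes next. The optimised structure has C9-C6 at 2.10 Å at the transition state. The forecast of 2.15 Å for C9-C6 was 0.05 Å too long, which counts as a hit. The other forming bond has C11-C10 at 2.16 Å. The forecast of 2.75 Å for C11-C10 was 0.59 Å too long. The finished bicycle has C9-C6 at 1.57 Å at the product end of the path and C11-C10 at 1.58 Å.

The charges are IAO charges and the bond orders are of Wiberg's kind, in the IAO basis, at B3LYP-D3(BJ)/def2-SVP. The new bonds carry a bond order of 0.42 for C9-C6 at the transition state and a bond order of 0.38 for C11-C10. Within the ring, the calculation has a bond order of 1.62 for N7-N4 and a bond order of 1.65 for N3-C2. The alkene unit keeps a bond order of 1.41 for C6-C10. C9-C6 stands at 45% of its change in bond order, and C11-C10 stands at 42% of its change in bond order. The path carries a synchronicity of 0.97 at the transition state. As for the position of the saddle point, the blind forecast that the transition state would be central holds: the saddle point is central. The path has a single stage, and at the transition state, C9-C6 and C11-C10 are about equally far along.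

Energies enter at this point. What follows is free energy (harmonic, 1 M) at M06-2X/def2-TZVP on geometries from B3LYP-D3(BJ)/def2-SVP in the gas phase wherever nothing else is named, with each barrier counted from the complex of the two partners. Pulling the partners into their saddle-point shapes has a cost: the electronic distortion energy of partner B at B3LYP-D3(BJ)/def2-SVP in the gas phase, 14.2 kcal/mol, is smaller than that of partner A, 24.6 kcal/mol. Against that cost stands an electronic interaction energy of -29.3 kcal/mol between the two distorted partners at the transition state at B3LYP-D3(BJ)/def2-SVP in the gas phase. Among the frontier orbitals, the gap from the HOMO of partner B to the LUMO of partner A at B3LYP-D3(BJ)/def2-SVP, 4.4 eV, is smaller than the gap from the HOMO of partner A to the LUMO of partner B at B3LYP-D3(BJ)/def2-SVP, 7.1 eV. The step as a whole comes with a reaction energy of -2.9 kcal/mol in free energy (harmonic, 1 M) between the minima at the two ends of the path at M06-2X/def2-TZVP//B3LYP-D3(BJ)/def2-SVP in the gas phase. For the climb itself, the barrier in free energy (harmonic, 1 M) above the complex of the two partners in the gas phase, always with the saddle point and the minima on both sides as optimised at B3LYP-D3(BJ)/def2-SVP, comes to 25.1 kcal/mol at B3LYP-D3(BJ)/def2-SVP, 28.0 kcal/mol at B3LYP-D3(BJ)/def2-TZVP, 25.5 kcal/mol at M06-2X/6-311+G(d,p), 27.2 kcal/mol at ωB97M-V/def2-TZVP and 27.0 kcal/mol at M06-2X/def2-TZVP. The blind forecast of 28.0 kcal/mol for the barrier in free energy (harmonic, 1 M) above the complex of the two partners at M06-2X/def2-TZVP//B3LYP-D3(BJ)/def2-SVP in the gas phase was 1.0 kcal/mol too high, which counts as a hit.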